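How high a barrier stands between this aryl radical and its new ring? Here is the reaction as drawn: `CC(C)(NC[C@H](O)COc1c(C(C)=O)[c:6]c(N(C[CH:1]=[CH2:7])C(=O)c2cccs2)cc1)C>>N(C(C)(C)C)C[C@H](O)COc1c([c:6]2[CH2:7][CH:1]CN(c2cc1)C(=O)c1cccs1)C(C)=O`. The change drawn is an attack of an aryl radical on an allyl group that closes a six-membered ring.

Look at the reactant with me. C6 is the ring carbon with the open valence. It has two ring neighbours: the carbon that bears the acetyl group and the carbon that bears the nitrogen. That nitrogen carries the thiophene carbonyl group and the allyl group, whose double bond joins C1 to the terminal C7. Which bonds have to change? Compare the two sides of the reaction: C7-C6 forms, and C7-C1 drops to a single bond. No bond breaks as drawn. And where is the open valence in the product? It stands on C1.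

Two questions are open now: how long are these two bonds at the transition state, and what does the climb cost? Take the geometry first. The calculation places C7-C6 at 2.40 Å in the transition state, next to C7-C1 at 1.34 Å at the transition state. What about the two sides? The optimised structures have C7-C1 of length 1.32 Å at the path's reactant end and C7-C1 at 1.49 Å at the product end. Beside that stands C7-C6 at 1.51 Å at the product end.

Now you can turn to the energies: the zero is the minimum on the reactant side, in gas-phase electronic energy. Both energies and geometries were produced by OrbMol v2, which is a neural network potential. So how high is the climb? The calculation yields a 2.2 kcal/mol barrier for the step. And where does the step finish? It has a reaction energy that comes to -39.9 kcal/mol between the minima at either end. The path was followed from one initial conformer. The potential imitates ωB97M-V in def2-TZVPD.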